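`C[N:6]=[N+:7]=[N-:3].N#Cc1cccc([C:8]#[CH:4])c1`

The one place that changes in this series is the group on N6 of the azide, and five groups are tried there: methyl, vinyl, ethyl, methoxymethyl and allyl. Everything else stays put. The partner in every case is the alkyne `C#Cc1cccc(C#N)c1`, a benzene ring that carries the alkyne on one carbon and a cyano group on another. Anyone planning a ring synthesis wants the whole change drawn before asking for an energy, and the methyl member will do for that: `C[N:6]=[N+:7]=[N-:3].N#Cc1cccc([C:8]#[CH:4])c1>>C[n:6]1[n:7][n:3][cH:4][c:8]1-c1cccc(C#N)c1`.

Read it from the left. The azide is a chain of three nitrogens, N6, N7 and N3, with the group on N6 and N3 at the free end. In the alkyne, C8 holds the benzene ring and C4 holds the hydrogen. Two bonds form, N6-C8 and N3-C4, and they close a ring of five atoms: N6, N7, N3, C4 and C8. No atom is lost on the way, and everything in the two molecules ends up in the product, `C[n:6]1[n:7][n:3][cH:4][c:8]1-c1cccc(C#N)c1`. In that ring the group on N6 and the benzene ring on C8 sit on neighbouring atoms. The labels carry over unchanged to all five members, and the same two bonds form in each.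

Now for what differs. The group is attached directly to N6, one of the atoms that takes up a new bond, and it stays there from start to finish. Sorted by the atom joined to N6, the five fall into two lots. The vinyl member, `C=C[N:6]=[N+:7]=[N-:3]`, has a carbon of a double bond in that spot, and it stands by itself in this respect. The other four have a carbon with single bonds only. Among those four, the methyl member, `C[N:6]=[N+:7]=[N-:3]`, stops at that carbon, and the ethyl member, `CC[N:6]=[N+:7]=[N-:3]`, adds one saturated carbon to it. The methoxymethyl member, `COC[N:6]=[N+:7]=[N-:3]`, has an oxygen joined to that carbon, and the allyl member, `C=CC[N:6]=[N+:7]=[N-:3]`, has a double bond beginning on the carbon next to it. A double bond is therefore present in both the vinyl and the allyl member, joined straight to N6 in the one and held off from N6 by one saturated carbon in the other.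

Three plain questions come out of this drawing. How high is the climb for each group? Which other number changes from group to group along with it? And what does the top of the climb look like in each member?

The level is ωB97M-V/def2-TZVP//B3LYP-D3(BJ)/def2-SVP in the gas phase, the energies are given in electronic energy and a barrier is counted from the separated molecules, unless something else is named. Across the five azides, the climb comes out in rising order of the barrier in electronic energy above the separated molecules at ωB97M-V/def2-TZVP//B3LYP-D3(BJ)/def2-SVP in the gas phase: the methoxymethyl member, 17.7 kcal/mol, and the ethyl member, 17.9 kcal/mol, and the allyl member, 18.2 kcal/mol, and the methyl member, 18.7 kcal/mol, about the same; the vinyl member, 19.8 kcal/mol. The spread comes to a range of 2.1 kcal/mol between the lowest and the highest value of the barrier in electronic energy above the separated molecules at ωB97M-V/def2-TZVP//B3LYP-D3(BJ)/def2-SVP in the gas phase in the series.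

What else moves from group to group? Start with the overall reaction energy, from the separate azide and alkyne to the finished ring. The five products line up in rising order of the reaction energy in electronic energy between the separate, relaxed molecules of the two sides at ωB97M-V/def2-TZVP//B3LYP-D3(BJ)/def2-SVP in the gas phase: the allyl member, -74.9 kcal/mol, and the methoxymethyl member, -74.6 kcal/mol, and the ethyl member, -74.3 kcal/mol, and the methyl member, -74.2 kcal/mol, about the same; the vinyl member, -70.4 kcal/mol.

Next comes the shape at the top of the climb. How close have the reacting atoms come in each member? The optimised structures have N6-C8 at 2.23 Å and N3-C4 at 2.12 Å at the transition state of the methyl member, N6-C8 at 2.22 Å and N3-C4 at 2.13 Å at the transition state of the ethyl member and N6-C8 at 2.22 Å and N3-C4 at 2.13 Å at the transition state of the allyl member. Now the member with the oxygen in its group: N6-C8 at the transition state of the methoxymethyl member, 2.23 Å, is longer than N3-C4, 2.11 Å. Now the member whose double bond is joined straight to N6: N6-C8 at the transition state of the vinyl member, 2.26 Å, is longer than N3-C4, 2.09 Å.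

Distances say where the atoms stand. The bonds themselves need a second look. By bond order is meant the Wiberg bond order in the IAO basis, by charge the IAO charge, at B3LYP-D3(BJ)/def2-SVP. How much of each new bond is there at the top of the climb? For the series as a whole, the transition state is early in all five members.

Take the methyl member. N6-C8 has covered 20% of the way to its product bond order at the transition state of the methyl member, and N3-C4 has covered 24% of the way to its product bond order. N3-C4 and N6-C8 are about equally far along at the transition state of the methyl member. The two members with a plain extension of the carbon chain or an added double bond one carbon out come next: N3-C4 and N6-C8 are about equally far along at the transition state of the ethyl member, and N3-C4 and N6-C8 are about equally far along at the transition state of the allyl member.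

Then the member with the oxygen. N6-C8 has covered 20% of the way to its product bond order at the transition state of the methoxymethyl member, and N3-C4 has covered 25% of the way to its product bond order. N3-C4 and N6-C8 are about equally far along at the transition state of the methoxymethyl member.

Then the vinyl member. N6-C8 has covered 19% of the way to its product bond order at the transition state of the vinyl member, and N3-C4 has covered 25% of the way to its product bond order.

One number remains to look at. The atom to ask about is N6, which carries the group that varies. What charge does N6 hold at the transition state in each member? The optimised structures carry N6 with a charge of -0.24 e at the transition state of the methoxymethyl member, N6 with a charge of -0.21 e at the transition state of the ethyl member and N6 with a charge of -0.20 e at the transition state of the methyl member. The two azides with a double bond carry N6 with a charge of -0.20 e at the transition state of the allyl member and N6 with a charge of -0.18 e at the transition state of the vinyl member.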